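In `C/[N:8]=[CH:9]/[O:5][c:6]1ncc(-c2ccccc2Cl)cn1>>C[N:8]([CH:9]=[O:5])[c:6]1ncc(-c2ccccc2Cl)cn1` the reacting atoms other than C6 all lie in the chain that hangs from the ring. C6 is a ring carbon set between the two ring nitrogens, and it carries O5. O5 is joined to C9, a carbon with one hydrogen, and C9 is double-bonded to N8, which bears a methyl group. On the product side N8 sits on C6 and keeps its methyl group, while C9 is a formyl carbon double-bonded to O5. C6-N8 forms and C6-O5 breaks; O5-C9 rises to a double bond and C9-N8 drops to a single bond.

What, then, has been changed? The 2-chlorophenyl group stands on the ring carbon across from C6, and in `CCc1cnc(O/C=N/C)nc1` an ethyl group stands on that same carbon. This ring carbon is neither a reacting atom nor next to one.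

What might so remote a change do? From the structures the forecaster pictured an intramolecular nucleophilic substitution at C6, with negative charge gathering on the ring. The forecaster reasoned that ethyl would feed a little electron density into the ring and so work against that charge. The 2-chlorophenyl group should accept some of the charge through conjugation, and its chlorine should pull on the ring inductively. A twist at the biaryl link might damp the conjugation, but the forecaster judged that the group would still withdraw more than ethyl donates. The forecaster expected the 2-chlorophenyl member to have the lower barrier, and it judged that the remote position would keep the effect modest.

Unless something else is named, barriers are counted from the reactant at its lowest located minimum and given in electronic energy, in the gas phase, at ωB97M-V/def2-TZVP//B3LYP-D3(BJ)/def2-SVP. The blind forecast that the 2-chlorophenyl member would have the lower barrier holds: the barrier in electronic energy above the reactant at its lowest located minimum at ωB97M-V/def2-TZVP//B3LYP-D3(BJ)/def2-SVP in the gas phase for the 2-chlorophenyl member, 34.7 kcal/mol, is lower than that for the ethyl member, 36.7 kcal/mol. Set side by side, the barrier in electronic energy above the reactant at its lowest located minimum at ωB97M-V/def2-TZVP//B3LYP-D3(BJ)/def2-SVP in the gas phase of the ethyl member lies 2.0 kcal/mol above that of the 2-chlorophenyl member. On the size of the effect, the blind forecast of 1.5 kcal/mol for the gap by which the 2-chlorophenyl member would lie below the other, both barriers taken in electronic energy above the reactant at its lowest located minimum at ωB97M-V/def2-TZVP//B3LYP-D3(BJ)/def2-SVP in the gas phase, came out 0.5 kcal/mol too small, which counts as a hit.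

How far have C6-N8 and C6-O5 come at the transition state in each member? By bond order is meant the Wiberg bond order in the IAO basis, at B3LYP-D3(BJ)/def2-SVP. The two members are about the same in the mean share of their change in bond order that the two forming and breaking bonds have made, the share of its change in bond order that C6-N8 has made, the share of its change in bond order that C6-O5 has made and the synchronicity, all at the transition state. The transition state is central in both members.

Where does the step end? The reaction energy in electronic energy between the reactant and the product, each at its lowest located minimum at ωB97M-V/def2-TZVP//B3LYP-D3(BJ)/def2-SVP in the gas phase for the 2-chlorophenyl member, -24.2 kcal/mol, and that for the ethyl member, -23.7 kcal/mol, are about the same.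

What do the barriers look like at the level of the geometries? The barrier in electronic energy above the reactant at its lowest located minimum at B3LYP-D3(BJ)/def2-SVP in the gas phase for the 2-chlorophenyl member, 33.6 kcal/mol, is lower than that for the ethyl member, 35.2 kcal/mol.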